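A: The bonds that change in `CN(C)c1ccc([C:2]2=[CH:1][CH2:7][CH2:4]2)cc1>>CN(C)c1ccc([C:2]([CH:1]=[CH2:7])=[CH2:4])cc1` are C7-C4, C7-C1, C2-C4 and C1-C2.

B: Which of the four is cut outright?

A: C7-C4 breaks. It is the single bond between the two methylene carbons of the four-membered ring, and it is lost from the right-hand structure.

B: Does any new bond form between atoms that stand apart on the left?

A: None does. The other three bonds are present on both sides and differ in order. C7-C1 rises to a double bond. C2-C4 rises to a double bond. C1-C2 drops to a single bond.

B: So C1-C2 is the ring's double bond on the left. What is it on the right?

A: It is the single bond in the middle of a diene. The chain runs C4, C2, C1, C7, and C4 and C7 are its two methylene ends.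

B: Where does the benzene ring stand, and does it take part in the list of changes?

A: It stands on C2 on both sides, and its dimethylamino group stands para to that carbon. None of its bonds is among the four.

B: And the hydrogens?

A: Each stays on its carbon. C1 keeps one, and C4 and C7 keep two each. C2 bears none.

B: So one molecule goes in and one comes out?

A: Yes. Both sides carry the same atoms, so the step is the ring opening of a single molecule to its open-chain isomer.

B: How high is the barrier to breaking C7-C4?

A: Each number in a solvent rests on single points at the gas-phase geometries, in electronic energy at B3LYP-D3(BJ)/def2-SVP, and is set against the gas phase; the barrier is counted from the minimum at the reactant end of the path; up to 0.5 kcal/mol counts as about the same. The calculation gives a barrier of 35.5 kcal/mol in the gas phase.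

B: With the conductor-like model, acetonitrile leaves the barrier unchanged to the tenth of a kcal/mol; toluene leaves it unchanged to the tenth of a kcal/mol: both count as about the same as in the gas phase.

A: With SMD, acetonitrile raises the barrier by 1.0 kcal/mol; toluene raises it by 1.1 kcal/mol.

B: The two continuum models part most for toluene: SMD gives a barrier 1.1 kcal/mol higher than the conductor-like model.

A: The charges are IAO charges.

B: The labelled atoms are the four carbons of the ring as drawn, C1, C2, C4 and C7, where C7-C4 breaks, C7-C1 and C2-C4 rise to double bonds and C1-C2 drops to a single bond.

A: At the transition state the labelled atoms bear about as much charge, signs aside, as at the reactant end of the path. In every 100 steps computed alike whose labelled atoms bear about as much charge, signs aside, at the transition state, acetonitrile in the conductor-like model lowers the barrier in 51, raises it in 16 and leaves it about the same in 33: this step belongs to the 33 with about the same barrier; in SMD acetonitrile raises this step's barrier.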